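Let me start with what is drawn. In `O=[C:8]=[CH:6]F`, C6 carries fluorine and a hydrogen, and C6 is double-bonded to C8. C8 also carries a doubly bonded oxygen. `CC(C)(C)OC[CH:5]=[O:1]` is an aldehyde. C5 bears a hydrogen and the double bond to O1. Next to C5 stands a methylene group, and that methylene carries the tert-butoxy oxygen. So fluorine is directly on one carbon that reacts, and the ether oxygen is two atoms away from the other.

Now the product, `CC(C)(C)OC[C@@H:5]1[O:1][C:8](=O)[C@@H:6]1F`. I count its ring: C5, C6, C8, O1. Four atoms. Two bonds form: C6-C5 and C8-O1. C6-C8 drops to a single bond. C5-O1 drops to a single bond too. Fluorine remains on C6, and the tert-butoxymethyl chain remains on C5.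

That settles the bonds. Next comes the saddle point. It was optimised at B3LYP-D3(BJ)/def2-SVP, and so were the minima on both sides. The other two levels, B3LYP/6-31G(d) and M06-2X/6-31G(d), are single points on those geometries. Which way does each single point shift the barrier? By how much? How high is the barrier at each level?

Before any energy, I fix the convention: barriers are counted from the separated molecules; unless something else is named they are given in electronic energy, in the gas phase, at B3LYP-D3(BJ)/def2-SVP.

I take the shifts before the heights. The calculation says that in electronic energy in the gas phase, the change from B3LYP-D3(BJ)/def2-SVP to B3LYP/6-31G(d)//B3LYP-D3(BJ)/def2-SVP raises the barrier, counted from the separated molecules, by 4.5 kcal/mol. Then the other single point: in electronic energy in the gas phase, the change from B3LYP-D3(BJ)/def2-SVP to M06-2X/6-31G(d)//B3LYP-D3(BJ)/def2-SVP raises the barrier, counted from the separated molecules, by 2.5 kcal/mol.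

I note both shifts and turn to the heights. As computed, the barrier in electronic energy above the separated molecules in the gas phase, always with the saddle point and the minima on both sides as optimised at B3LYP-D3(BJ)/def2-SVP, comes to 6.6 kcal/mol at B3LYP-D3(BJ)/def2-SVP, 11.1 kcal/mol at B3LYP/6-31G(d) and 9.1 kcal/mol at M06-2X/6-31G(d).

One question remains: what is the energy of the whole step, from the two starting molecules to the ring?

The calculation yields a reaction energy in electronic energy between the separate, relaxed molecules of the two sides at B3LYP-D3(BJ)/def2-SVP in the gas phase that comes to -46.6 kcal/mol. Next comes a reaction energy in electronic energy between the separate, relaxed molecules of the two sides at B3LYP/6-31G(d)//B3LYP-D3(BJ)/def2-SVP in the gas phase that comes to -43.8 kcal/mol. Then I write down a reaction energy in electronic energy between the separate, relaxed molecules of the two sides at M06-2X/6-31G(d)//B3LYP-D3(BJ)/def2-SVP in the gas phase that comes to -51.6 kcal/mol.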